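Here is the step, with labels on the reacting atoms: `C[C:6](=[CH2:8])/[CH:3]=[CH:5]/C.CC(=O)[C:2]#[CH:9]>>CC(=O)[C:2]1=[CH:9][C@@H:5](C)[CH:3]=[C:6](C)[CH2:8]1`. Which bonds have to be made? Two: C8-C2 and C5-C9. Each joins one end of the chain C8, C6, C3, C5 to one end of the alkyne C2-C9. And which have to be broken? As drawn, no bond is lost outright, but you do have to redraw the rest. C8-C6 drops to a single bond, C3-C5 drops to a single bond, and C6-C3 rises to a double bond. The triple bond C2-C9 is a double bond in the product. Now look at the substituents: C2 carries the acetyl group, while C5 and C6 each carry a methyl group. Walk round the product and you count a six-membered ring: C2, C9, C5, C3, C6, C8.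

As drawn, from left to right, this step is a Diels-Alder reaction with an alkyne as the dienophile. Turning an acyl group about its bond to the alkyne carbon can give more than one saddle point, and only one of them is given here, so its barrier is not shown to be the lowest; in a check of twelve reactions of ester and ketone alkynes (b3lyp-d3bj with def2-svp, three starts each, one group turned) two or three were found, the next about as high as the lowest on ten.

The saddle point between the two sides has the reacting atoms in a ring of six atoms. Keep in mind how it was found: it was optimised at B3LYP-D3(BJ)/def2-SVP, along with the minima on both sides, and every other level you meet today is a single point on those geometries. So how high is the barrier, and what does each level say about this one saddle point? Energies are given in electronic energy at B3LYP-D3(BJ)/def2-SVP in the gas phase and a barrier is counted from the separated molecules, unless something else is named.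

Start with the level of the geometry, where the calculation gives a barrier of 12.4 kcal/mol in electronic energy above the separated molecules at B3LYP-D3(BJ)/def2-SVP in the gas phase. What happens with the dispersion term left out? Here you read a barrier of 21.2 kcal/mol in electronic energy above the separated molecules at B3LYP/def2-SVP//B3LYP-D3(BJ)/def2-SVP in the gas phase. And with the other basis set? Next comes a barrier of 14.8 kcal/mol in electronic energy above the separated molecules at B3LYP-D3(BJ)/def2-TZVP//B3LYP-D3(BJ)/def2-SVP in the gas phase. One level remains, and for it you have a barrier of 16.8 kcal/mol in electronic energy above the separated molecules at ωB97X-D/def2-SVP//B3LYP-D3(BJ)/def2-SVP in the gas phase.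

What about the two ends of the path, product against reactants? The level of the geometry has a reaction energy that comes to -70.1 kcal/mol in electronic energy between the separate, relaxed molecules of the two sides at B3LYP-D3(BJ)/def2-SVP in the gas phase. With the dispersion term left out, you read a reaction energy that comes to -62.4 kcal/mol in electronic energy between the separate, relaxed molecules of the two sides at B3LYP/def2-SVP//B3LYP-D3(BJ)/def2-SVP in the gas phase. The other basis set brings a reaction energy that comes to -62.2 kcal/mol in electronic energy between the separate, relaxed molecules of the two sides at B3LYP-D3(BJ)/def2-TZVP//B3LYP-D3(BJ)/def2-SVP in the gas phase. The remaining level closes the series with a reaction energy that comes to -75.9 kcal/mol in electronic energy between the separate, relaxed molecules of the two sides at ωB97X-D/def2-SVP//B3LYP-D3(BJ)/def2-SVP in the gas phase.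

Now return to the barrier and take the levels in the same order. What does the dispersion term do? At B3LYP-D3(BJ)/def2-SVP, in electronic energy, the D3(BJ) dispersion term lowers the barrier, counted from the separated molecules, by 8.8 kcal/mol. And the step to the other basis set? In electronic energy in the gas phase, the change from B3LYP-D3(BJ)/def2-SVP to B3LYP-D3(BJ)/def2-TZVP//B3LYP-D3(BJ)/def2-SVP raises the barrier, counted from the separated molecules, by 2.4 kcal/mol. What about the remaining level? In electronic energy in the gas phase, the change from B3LYP-D3(BJ)/def2-SVP to ωB97X-D/def2-SVP//B3LYP-D3(BJ)/def2-SVP raises the barrier, counted from the separated molecules, by 4.4 kcal/mol.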